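What barrier and what transition state belong to the step `COC(=O)[N-:6][N+:8](C)=[CH2:3].C/[CH:5]=[CH:2]/[N+](=O)[O-]>>COC(=O)[N:6]1[N:8](C)[CH2:3][C@@H:2]([N+](=O)[O-])[C@@H:5]1C`?

The forecaster could see the structures, the bonds that change, the level and the medium, and it could see no number of the calculation. As drawn, from left to right, this step is a 1,3-dipolar cycloaddition of an azomethine imine to an alkene. Partner A is `[CH2:3]=[N+:8](C)[N-:6]C(=O)OC`, which bears C3, N6 and N8, and partner B is `C/[CH:5]=[CH:2]/[N+](=O)[O-]`, which bears C2 and C5. In partner A, C3 is a methylene end doubly bonded to N8. N8 carries a methyl group and a formal positive charge, and N6 carries a formal negative charge and the ester group. In partner B, C5 carries a methyl group, C2 carries the nitro group, and the two atoms share a double bond. Two bonds form, C3-C2 and N6-C5. C3-N8 drops to a single bond, and C2-C5 drops to a single bond. The product as drawn holds a five-membered ring.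

The forecaster reasoned that the nitro group would make C5, the carbon beta to it, the electrophilic site of partner B. It expected a strongly polar process with N6-C5 as the shorter forming bond at the transition state. The forecaster thought that the ester group on N6 would temper its nucleophilicity and that the methyl group on C5 would add some cost. The forecaster argued that the polarity gap between the partners should still keep the barrier down. The forecaster reasoned that both forming bonds would still be long at the saddle point, and it expected a central transition state. The forecaster concluded with a figure for the barrier and one for each forming distance.

The answer starts with the height of the climb, and for that, here the level is ωB97M-V/def2-TZVP//B3LYP-D3(BJ)/def2-SVP in the gas phase, energies are told in electronic energy and a barrier is measured from the complex of the two partners, save where something else is named. Five methods can be compared on the same structures. With the saddle point and the minima on both sides kept as optimised at B3LYP-D3(BJ)/def2-SVP, the barrier in electronic energy above the complex of the two partners in the gas phase comes to 5.0 kcal/mol at B3LYP-D3(BJ)/def2-SVP, 6.9 kcal/mol at M06-2X/6-311+G(d,p), 2.8 kcal/mol at PBE0-D3(BJ)/def2-SVP, 5.1 kcal/mol at PBE0-D3(BJ)/def2-TZVP and 7.6 kcal/mol at ωB97M-V/def2-TZVP. The blind forecast of 12.0 kcal/mol for the barrier in electronic energy above the complex of the two partners at ωB97M-V/def2-TZVP//B3LYP-D3(BJ)/def2-SVP in the gas phase came out 4.4 kcal/mol too high. Beyond the saddle point the path ends at the product, with a -40.0 kcal/mol reaction energy at ωB97M-V/def2-TZVP//B3LYP-D3(BJ)/def2-SVP in the gas phase, in electronic energy, between the minima at the two ends of the path. Along the path the bonds change in one stage.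

The next question is the geometry of the saddle point, which is the endo one. The optimised structure has a C3-C2 distance of 2.37 Å at the transition state. The forecast of 2.45 Å for C3-C2 came out 0.08 Å too long, which counts as a hit. For the other new bond, the same structure shows an N6-C5 distance of 2.08 Å. The forecast of 2.10 Å for N6-C5 came out 0.02 Å too long, which counts as a hit. In the finished ring the calculation has a C3-C2 distance of 1.54 Å at the product end of the path and an N6-C5 distance of 1.48 Å.

Reaching the geometry of the saddle point has a price, and the electronic distortion energy of partner B at B3LYP-D3(BJ)/def2-SVP in the gas phase, 9.4 kcal/mol, is larger than that of partner A, 6.5 kcal/mol. Opposite that cost stands an electronic interaction energy of -24.6 kcal/mol between the two distorted partners at the transition state at B3LYP-D3(BJ)/def2-SVP in the gas phase.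

Then comes the electronic side of the same structure, and here the charges are IAO charges and the bond orders are of Wiberg's kind, in the IAO basis, at B3LYP-D3(BJ)/def2-SVP. Between the partners, partner A has given up 0.15 e of charge at the transition state, and partner B has taken up 0.15 e of charge at the transition state. Atom by atom, N6 shows a charge of -0.38 e on N6 at the reactant end of the path and a charge of -0.28 e on N6 at the transition state. Its partner atom C5 shows a charge of -0.03 e on C5 at the reactant end of the path and a charge of -0.03 e on C5 at the transition state. At the other end of the dipole, C3 shows a charge of -0.19 e on C3 at the reactant end of the path and a charge of -0.15 e on C3 at the transition state. The atom facing it, C2, shows a charge of -0.15 e on C2 at the reactant end of the path and a charge of -0.18 e on C2 at the transition state.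

The last question is how far the bonds have come. For the two new bonds, the bond order of C3-C2 at the transition state, 0.25, is smaller than that of N6-C5, 0.38. The two bonds drawn double in the partners stand as C3-N8 with a bond order of 1.48 at the transition state and C2-C5 with a bond order of 1.43. On the scale from one end of the path to the other, C3-C2 stands at 24% of its change in bond order, and N6-C5 stands at 37% of its change in bond order. The two forming bonds have made 31% of their change in bond order on average, and the calculation adds a synchronicity of 0.80 at the transition state. The blind forecast that the transition state would be central does not hold: the saddle point is early.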